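`COC(=O)C[C:8]#[N+:5][S-:6].c1csc([C:9]#[CH:3])c1`

Which bonds have to be made, and which have to change? Find C8-C9 and S6-C3 as the two new bonds, and C8-N5 and C9-C3 as the two triple bonds that end up as ring bonds, in the reaction as drawn: `COC(=O)C[C:8]#[N+:5][S-:6].c1csc([C:9]#[CH:3])c1>>COC(=O)C[c:8]1[n:5][s:6][cH:3][c:9]1-c1cccs1`. As drawn, from left to right, this step is a 1,3-dipolar cycloaddition of a nitrile sulfide to an alkyne.

Take the left-hand molecule. What is on it? Reading along the chain from the left, you pass a methyl ester group, then a methylene group, and that methylene group is bonded to C8. C8 is joined by a triple bond to N5, which carries the formal positive charge, and N5 is bonded to S6, which carries the formal negative charge. So the reacting part of this molecule is a chain of three atoms, C8, N5 and S6, with carbon at one end and sulfur at the other.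

And the partner? It is a terminal alkyne: C3 bears a hydrogen atom, and C9 bears a thiophene ring, attached through the ring carbon next to the ring sulfur.

Which end goes to which? As drawn, C8, the carbon with the methylene group, bonds to C9, the carbon with the thiophene ring, and S6 bonds to C3, the carbon with the hydrogen. N5 takes no new partner and stays between C8 and S6.

The product has a new five-membered ring, closed by C8-C9 and S6-C3 and drawn aromatic, with the ester-bearing methylene group on C8, the thiophene ring on the neighbouring C9, and hydrogen on C3. It carries no formal charges.

The geometries come from B3LYP-D3(BJ)/def2-SVP; the barriers, electronic energies in the gas phase, count from the separated molecules. 3.5 kcal/mol at B3LYP-D3(BJ)/def2-SVP, 6.8 kcal/mol at B3LYP-D3(BJ)/def2-TZVP: this step's barrier moves by +3.3 kcal/mol between the two. Over 298 steps of the class, computed alike, that change has a median of +2.4 kcal/mol; its middle eight tenths run from +1.8 kcal/mol to +3.4 kcal/mol: this step lies inside that span. Add the class's median to a barrier at B3LYP-D3(BJ)/def2-SVP: in eight of ten or more of these steps the sum lay within 1.0 kcal/mol of the barrier at B3LYP-D3(BJ)/def2-TZVP; on a next step of the class allow for as much. For this step too the sum came within the allowance: 5.9 kcal/mol, 0.9 kcal/mol from its barrier at B3LYP-D3(BJ)/def2-TZVP.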